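`C[CH:1](C)[N+:7](N[O-:9])=[O:4]`

Two methyl groups and one hydrogen sit on C1, and its fourth neighbour is N7, a nitrogen with a formal positive charge, in the step drawn as `C[CH:1](C)[N+:7](N[O-:9])=[O:4]>>C[CH:1](C)[O:9]N[N:7]=[O:4]`. A carbon-oxygen bond forms and a carbon-nitrogen bond breaks: this step and the other members of its class, steps that start from one molecule, taken from a public data set and computed anew, share this pattern of bonds. The sorting looks at the changing bonds and at which of them share an atom, at nothing beyond in the molecule; the members hold up to 10 non-hydrogen atoms. The reactant is one open-chain molecule that carries two opposite formal charges. Besides C1, N7 bears a double bond to O4 and a single bond to an unlabelled nitrogen. That nitrogen carries one hydrogen and a single bond to O9, the terminal oxygen, which holds the formal negative charge. The two charged atoms thus stand one atom apart, and the isopropyl group sits at the N7 end of this three-atom chain. C1-N7 breaks and C1-O9 forms, which takes the isopropyl group to the other end of the chain. In the product, which has no formal charges, C1 bears O9 in place of N7, and O9 now has two single bonds. N7 has two neighbours, O4 and the unlabelled nitrogen, and with O4 makes up a nitroso group. Geometries from B3LYP-D3(BJ)/def2-SVP; on them electronic energies in the gas phase, barriers from the minimum at the reactant end of the path. Between M06-2X/def2-TZVP and ωB97M-V/def2-TZVP this step's barrier moves by -3.2 kcal/mol: from 53.7 kcal/mol to 50.5 kcal/mol. That move has a median of -2.1 kcal/mol in its class (145 steps computed alike) and runs from -3.2 kcal/mol to +0.1 kcal/mol in eight of ten: this step lies at the lower edge of that span. The class's median move, -2.1 kcal/mol, is smaller than the allowance, so it is the allowance that counts; the barrier at ωB97M-V/def2-TZVP of a next step computed alike is estimated by its barrier at M06-2X/def2-TZVP with the class's median added, give or take 2.2 kcal/mol: of the steps counted, eight of ten or more bear that out. This step's own barriers, 53.7 kcal/mol at M06-2X/def2-TZVP and 50.5 kcal/mol at ωB97M-V/def2-TZVP, differ by 3.2 kcal/mol; with the median added the sum reads 51.6 kcal/mol and misses by 1.1 kcal/mol: within the allowance. This step belongs to the 145 steps counted.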